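`C=C/[CH:7]=[N+:3](/C)[O-:6].NC(=O)[CH:9]=[CH2:8]>>C=C[C@H:7]1[N:3](C)[O:6][CH2:8][C@@H:9]1C(N)=O`

`C/[CH:7]=[N+:3](/C)[O-:6].NC(=O)[CH:9]=[CH2:8]>>C[C@@H:7]1[N:3](C)[O:6][CH2:8][C@H:9]1C(N)=O`

Each of the two reactions drawn here, read from left to right, is a 1,3-dipolar cycloaddition of a nitrone to an alkene.

What stays the same in both reactions is the alkene and the core of the nitrone. The alkene is acrylamide: C9 bears the carbamoyl group and is double-bonded to the methylene carbon C8. In the nitrone, C7 is double-bonded to the formally positive N3, which also carries a methyl group and is joined to the formally negative oxygen O6. In each reaction two bonds form, C7-C9 and O6-C8. C7-N3 drops to a single bond, and so does C9-C8. No atom leaves either molecule, and no link between two atoms is severed. The one group that is changed stands on C7: the vinyl member has a vinyl group there, the methyl member a methyl group. C7 is an end of the new bond C7-C9, which places the changed group directly on a reacting atom. The double bond of the vinyl group lies outside the reacting atoms and is still drawn in its product. Each product is an isoxazolidine, a saturated ring of five atoms running N3, O6, C8, C9, C7, with the carbamoyl group on C9 and the methyl group on N3.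

Two barriers that lie 1.0 kcal/mol or less apart count as too close to call; the zero of both barriers is the separated molecules; every barrier below is an electronic energy in the gas phase; the geometries come from B3LYP-D3(BJ)/def2-SVP for both levels.

At B3LYP/def2-SVP, the vinyl member has a barrier of 13.4 kcal/mol and the methyl member one of 11.8 kcal/mol; the gap is 1.6 kcal/mol, and the lower barrier is the methyl member's.

At B3LYP-D3(BJ)/def2-SVP the barrier is 4.7 kcal/mol for the vinyl member and 3.2 kcal/mol for the methyl member: the two lie 1.5 kcal/mol apart, and the methyl member has the lower barrier.

Set against B3LYP/def2-SVP, B3LYP-D3(BJ)/def2-SVP moves the vinyl member's barrier by -8.7 kcal/mol and the methyl member's by -8.6 kcal/mol; the methyl member's barrier less the vinyl member's makes a gap of -1.6 kcal/mol before the change and of -1.5 kcal/mol after, a move of 0.1 kcal/mol.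

Across 161 counted pairs of 208 reactions in this class, the median size of a barrier's move is 8.5 kcal/mol, that of a gap's move 0.6 kcal/mol; 1.1 kcal/mol or less is the move of eight gaps in ten; among the 95 pairs with a called gap at B3LYP/def2-SVP the order is the same at B3LYP-D3(BJ)/def2-SVP for 84, the other way round for none and too close to call for 11; this pair is among those counted.

Turning to a further pair of the class, the estimate of the gap at B3LYP-D3(BJ)/def2-SVP is the gap at B3LYP/def2-SVP, to within 1.1 kcal/mol in eight cases of ten; a barrier by itself moves by 8.5 kcal/mol in the median, at least twice as far as a gap (0.6 kcal/mol); none of these numbers says how accurate either level is.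

For this pair the gap's move is 0.1 kcal/mol: within the 1.1 kcal/mol that covers eight cases of ten; and the order stands: the lower barrier is the methyl member's at B3LYP/def2-SVP and at B3LYP-D3(BJ)/def2-SVP.

How often such an estimate holds was counted on some computed cases of the class; for further cases it may hold less often.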